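In the reactant `CC[N+:4](=[CH2:1])[C-:7](C#N)[C:8](C1CCCC1)=[O:5]`, the nitrogen N4 carries an ethyl group, a double bond to the methylene carbon C1 and the formal positive charge. Its other neighbour, C7, bears the formal negative charge and holds a cyano group and the carbonyl carbon C8. On C8 sit the cyclopentyl group and the oxygen O5.

The product is `CC[N:4]1[CH2:1][O:5][C:8](C2CCCC2)=[C:7]1C#N`. It holds a new five-membered ring with one nitrogen and one oxygen in it. The new bond C1-O5 closes that ring. N4-C1 drops to a single bond, C8-O5 drops to a single bond, and C7-C8 rises to a double bond. As drawn, from left to right, this step is a ring closure of an acyl azomethine ylide to a 4-oxazoline.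

How high is the saddle point between these two structures? And how far does that height depend on the way it is counted?

A height needs a convention. Unless the sentence names something else, read every energy as electronic energy at ωB97M-V/def2-TZVP on geometries from B3LYP-D3(BJ)/def2-SVP in the gas phase and every barrier as measured from the reactant at its lowest located minimum. On that footing, the calculation finds a barrier of 8.0 kcal/mol above the reactant at its lowest located minimum, in electronic energy at ωB97M-V/def2-TZVP//B3LYP-D3(BJ)/def2-SVP in the gas phase.

What becomes of this figure as the kind of energy changes? Zero-point energy is the next kind, and with it this step has a barrier of 8.0 kcal/mol above the reactant at its lowest located minimum, in electronic energy with zero-point energy at ωB97M-V/def2-TZVP//B3LYP-D3(BJ)/def2-SVP in the gas phase. Enthalpy comes after it, with a barrier of 7.6 kcal/mol above the reactant at its lowest located minimum, in enthalpy at ωB97M-V/def2-TZVP//B3LYP-D3(BJ)/def2-SVP in the gas phase. The barrier, counted from the reactant at its lowest located minimum, moves by 0.4 kcal/mol when enthalpy takes the place of electronic energy at B3LYP-D3(BJ)/def2-SVP in the gas phase: the two values count as about the same.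

Free energy is the next kind, where the harmonic treatment yields a barrier of 9.3 kcal/mol above the reactant at its lowest located minimum, in free energy (harmonic, 1 atm) at ωB97M-V/def2-TZVP//B3LYP-D3(BJ)/def2-SVP in the gas phase. The barrier, counted from the reactant at its lowest located minimum, rises by 1.3 kcal/mol when free energy (harmonic, 1 atm) takes the place of electronic energy at B3LYP-D3(BJ)/def2-SVP in the gas phase. The treatment of the low modes then leads to a barrier of 8.7 kcal/mol above the reactant at its lowest located minimum, in free energy (low modes after Grimme, 1 atm) at ωB97M-V/def2-TZVP//B3LYP-D3(BJ)/def2-SVP in the gas phase.

The standard state of the free energy of a dissolved species is the reference concentration to which that free energy is referred. On the molar reference, the harmonic treatment yields a barrier of 9.3 kcal/mol above the reactant at its lowest located minimum, in free energy (harmonic, 1 M) at ωB97M-V/def2-TZVP//B3LYP-D3(BJ)/def2-SVP in the gas phase. The low-mode treatment on that reference leads to a barrier of 8.7 kcal/mol above the reactant at its lowest located minimum, in free energy (low modes after Grimme, 1 M) at ωB97M-V/def2-TZVP//B3LYP-D3(BJ)/def2-SVP in the gas phase.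

What happens when the geometries stay and the method changes? Level after level on the same structures (the saddle point and the minima on both sides, from B3LYP-D3(BJ)/def2-SVP), the barrier in electronic energy above the reactant at its lowest located minimum in the gas phase reads 10.0 kcal/mol at B3LYP-D3(BJ)/def2-SVP, 10.3 kcal/mol at M06-2X/6-311+G(d,p), 8.7 kcal/mol at PBE0-D3(BJ)/def2-TZVP and 8.0 kcal/mol at ωB97M-V/def2-TZVP. The level that produced the geometries serves as the point of comparison. With B3LYP-D3(BJ)/def2-SVP as the reference, M06-2X/6-311+G(d,p)//B3LYP-D3(BJ)/def2-SVP moves the barrier, counted from the reactant at its lowest located minimum, by no more than 0.3 kcal/mol, in electronic energy in the gas phase: the two values count as about the same. Then, with B3LYP-D3(BJ)/def2-SVP as the reference, PBE0-D3(BJ)/def2-TZVP//B3LYP-D3(BJ)/def2-SVP gives a barrier, counted from the reactant at its lowest located minimum, that is 1.3 kcal/mol lower, in electronic energy in the gas phase.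

Does a continuum in place of the gas phase shift the barrier? Two solvents enter, each through two continuum models. For the first solvent, at B3LYP-D3(BJ)/def2-SVP, in electronic energy, a conductor-like polarizable continuum model of acetonitrile in place of the gas phase moves the barrier, counted from the reactant at its lowest located minimum, by 0.4 kcal/mol: the two values count as about the same. Then, at B3LYP-D3(BJ)/def2-SVP, in electronic energy, the SMD (solvation model based on density) continuum model of acetonitrile in place of the gas phase moves the barrier, counted from the reactant at its lowest located minimum, by 0.1 kcal/mol: the two values count as about the same. For the second solvent, at B3LYP-D3(BJ)/def2-SVP, in electronic energy, a conductor-like polarizable continuum model of toluene in place of the gas phase moves the barrier, counted from the reactant at its lowest located minimum, by 0.1 kcal/mol: the two values count as about the same. Then, at B3LYP-D3(BJ)/def2-SVP, in electronic energy, the SMD (solvation model based on density) continuum model of toluene in place of the gas phase moves the barrier, counted from the reactant at its lowest located minimum, by 0.1 kcal/mol: the two values count as about the same.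

Where does the step lead? The path shows a reaction energy of -2.8 kcal/mol between the minima at the two ends of the path, in electronic energy at B3LYP-D3(BJ)/def2-SVP in the gas phase. The step has a reaction energy of -9.1 kcal/mol between the minima at the two ends of the path, in electronic energy at ωB97M-V/def2-TZVP//B3LYP-D3(BJ)/def2-SVP in the gas phase.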